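Look at the step as drawn: `C/[N+:4]([CH2-:5])=[CH:2]/c1ccc([N+](=O)[O-])cc1.FC(F)(F)[C:6]#[CH:8]>>C[N:4]1[CH2:5][CH:8]=[C:6](C(F)(F)F)[C@@H:2]1c1ccc([N+](=O)[O-])cc1`. As drawn, from left to right, this step is a 1,3-dipolar cycloaddition of an azomethine ylide to an alkyne.

Which bonds have to be made? Two: C2-C6 and C5-C8 form, and no bond breaks. What is gone from the left side, then? The triple bond of the alkyne is gone: C6-C8 is a double bond in the product. The carbon-nitrogen double bond of the ylide is gone as well, and a single bond stands in its place.

What are you looking at on the left? The ylide is a chain of three atoms, C2, N4 and C5, with N4 in the middle. N4 bears a methyl group and a formal positive charge. C5 is a methylene carbon with a formal negative charge. C2 holds one hydrogen and a benzene ring, and that ring has a nitro group para to C2. The other molecule is a small terminal alkyne: C8 carries one hydrogen, and C6 carries a trifluoromethyl group.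

And on the right? You have one molecule with a five-membered ring, and its atoms run N4, C5, C8, C6, C2. The formal charges on N4 and C5 are gone. Which groups are neighbours now? The carbon with the benzene ring, C2, is bonded to the carbon with the trifluoromethyl group, C6, and the methylene carbon C5 is bonded to C8, which has its hydrogen. C2 has four different substituents, and the product is drawn with a defined configuration at that stereocentre.

The energies are electronic, in the gas phase; by reaction energy is meant the difference between the separate, relaxed molecules of the two sides; one set of geometries, optimised at B3LYP-D3(BJ)/def2-SVP, serves both levels. From M06-2X/def2-TZVP to ωB97M-V/def2-TZVP this step's reaction energy goes from -84.4 kcal/mol to -91.1 kcal/mol, a shift of -6.7 kcal/mol. In this class, with 482 steps counted, the same change of level shifts the reaction energy by -5.5 kcal/mol in the median, by -6.7 kcal/mol to -4.3 kcal/mol in eight of ten; this step is among those counted and lies at the lower end of that span. For a further step of this class, the class's rule gives that step's reaction energy at ωB97M-V/def2-TZVP as the one at M06-2X/def2-TZVP less 5.5 kcal/mol, usually to within 1.2 kcal/mol (how far that span reaches from its median); what the margin covers is the shift's spread among the counted steps, not the error of either level. Applied to this step, the rule turns -84.4 kcal/mol into -89.9 kcal/mol (less 5.5 kcal/mol), against -91.1 kcal/mol at ωB97M-V/def2-TZVP; the two values lie 1.2 kcal/mol apart, inside the margin.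

How often such an estimate holds was counted on some computed cases of the class; for further cases it may hold less often.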